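Trifluoromethyl member: `C/[N:5]=[N+:9](\C)[N-:2]C(=O)CC#N.FC(F)(F)[C:4]#[CH:6]>>C[N:5]1[N:9](C)[N:2](C(=O)CC#N)[CH:6]=[C:4]1C(F)(F)F`. Methyl member: `C/[N:5]=[N+:9](\C)[N-:2]C(=O)CC#N.C[C:4]#[CH:6]>>C[N:5]1[N:9](C)[N:2](C(=O)CC#N)[CH:6]=[C:4]1C`. The two reactions shown share their class: either one, taken from left to right as drawn, is a 1,3-dipolar cycloaddition of an azimine to an alkyne.

Same in both: the azimine on the left-hand side, a chain of three nitrogens, N5, N9 and N2. N5 carries a methyl group and is double-bonded to N9, which carries a second methyl group and the formal positive charge. N9 is single-bonded to N2, which carries the formal negative charge and the cyanoacetyl group. The other molecule on the left-hand side is a terminal alkyne, with C4 triple-bonded to C6 and a hydrogen on C6.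

The right-hand side of each reaction is one neutral molecule, with N5, N9, N2, C6 and C4 closed into a ring of five atoms. Two bonds form, the same two in both reactions: N5-C4 and N2-C6. N5-N9 drops to a single bond, and C4-C6 drops to a double bond. The two formal charges are gone. Each pair of atoms bonded on the left-hand side stays bonded on the right-hand side.

The one group that is changed stands on C4: a trifluoromethyl group in the trifluoromethyl member, a methyl group in the methyl member. On the left-hand side it sits on the alkyne carbon C4. On the right-hand side it sits on the ring carbon C4, which is bonded to N5 and double-bonded to C6. On both sides, then, the group sits directly on an atom whose bonds change.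

One definition serves both members: right-hand side less left-hand side, taken between the separate, relaxed molecules of the two sides; a difference of 1.0 kcal/mol or less is too close to call; above that, the lower reaction energy is the more negative or less positive one; the four reaction energies are electronic energies, computed for the gas phase; the same structures, those optimised at B3LYP-D3(BJ)/def2-SVP, are used at both levels. At B3LYP-D3(BJ)/def2-SVP, -67.7 kcal/mol is computed as the reaction energy of the trifluoromethyl member, -62.0 kcal/mol as that of the methyl member; the difference comes to 5.7 kcal/mol, and the lower value belongs to the trifluoromethyl member. For the reaction energy at ωB97M-V/def2-TZVP the calculation returns -65.6 kcal/mol for the trifluoromethyl member and -60.8 kcal/mol for the methyl member, so that the trifluoromethyl member lies 4.8 kcal/mol lower. On paper, the methyl member's reaction forwards and the trifluoromethyl member's backwards add up to an exchange, whose energy is the methyl member's reaction energy less the trifluoromethyl member's. The shifts from B3LYP-D3(BJ)/def2-SVP to ωB97M-V/def2-TZVP are +2.1 kcal/mol (the trifluoromethyl member) and +1.2 kcal/mol (the methyl member): the difference goes from +5.7 kcal/mol to +4.8 kcal/mol, a change of 0.9 kcal/mol. In this class, where 570 pairs of 377 reactions are counted, a pair's difference changes by a median of 1.1 kcal/mol, against 1.6 kcal/mol for a reaction energy alone, both as sizes; in eight pairs out of ten the change is 2.0 kcal/mol or less; a lower member is named at B3LYP-D3(BJ)/def2-SVP in 447 pairs; at ωB97M-V/def2-TZVP that member stays lower in 417, gives way in 1, and the call is too close in 29; this pair was itself counted. If the pair is a new one of this class, no correction is applied: the difference at B3LYP-D3(BJ)/def2-SVP is taken over at ωB97M-V/def2-TZVP, and eight times out of ten that misses by 2.0 kcal/mol or less; in 417 of the 447 ranked pairs the lower member stays the same; single reaction energies are shifted more, but less than twice as much: 1.6 kcal/mol against 1.1 kcal/mol in the median; the counts compare one setting with the other and give no verdict on either level. This pair: a change of 0.9 kcal/mol in the difference, within the 2.0 kcal/mol that covers eight pairs in ten; the trifluoromethyl member stays the lower member, at B3LYP-D3(BJ)/def2-SVP and at ωB97M-V/def2-TZVP.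

How often such an estimate holds was counted on some computed cases of the class; for further cases it may hold less often.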